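I look at what is drawn. The reaction is `CS(=O)(=O)[N:2]=[N+:8]=[N-:9].FC(F)[C:1]#[CH:6]>>CS(=O)(=O)[n:2]1[n:8][n:9][cH:6][c:1]1C(F)F`. The azide `CS(=O)(=O)[N:2]=[N+:8]=[N-:9]` carries a sulfonyl group on N2, and a methyl group sits on the sulfur. N8 stands in the middle of the azide chain and N9 at its end. The alkyne `[CH:6]#[C:1]C(F)F` has a difluoromethyl group on C1 and a hydrogen on C6. The second alkyne, `[CH:6]#[C:1]c1ccncc1`, has a 4-pyridyl ring on C1 and a hydrogen on C6. That is the one change. It sits on C1, an atom that gains a bond. N2-C1 forms. N9-C6 forms. The product `CS(=O)(=O)n1nncc1C(F)F` has a five-membered ring. The 4-pyridyl product is `CS(=O)(=O)n1nncc1-c1ccncc1`.

What would a forecaster make of this from the structures alone? The forecaster reasoned that the sulfonyl group would make the azide electron-poor. It reasoned that the alkyne should then be the donor partner. The forecaster expected a better donor to give a lower barrier. It thought the 4-pyridyl ring should spread the charge building on C1 through conjugation. It thought the ring should narrow the frontier gap of the alkyne as well. The forecaster judged the difluoromethyl group to be a purely inductive drain on the triple bond. It expected a worse donor from that drain. It expected some extra cost from a tetrahedral group beside the sulfonyl nitrogen. The forecaster concluded that both effects would point the same way. The forecaster expected the 4-pyridyl member to have the lower barrier. The forecaster guessed a size for that advantage too.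

Now the barriers. Here the level is ωB97M-V/def2-TZVP//B3LYP-D3(BJ)/def2-SVP in the gas phase, energies are told in electronic energy and a barrier is measured from the separated molecules, save where something else is named. The blind forecast that the 4-pyridyl member would have the lower barrier does not hold: the barrier in electronic energy above the separated molecules at ωB97M-V/def2-TZVP//B3LYP-D3(BJ)/def2-SVP in the gas phase for the 4-pyridyl member, 20.3 kcal/mol, is higher than that for the difluoromethyl member, 17.5 kcal/mol. As for the gap, the blind forecast of 2.0 kcal/mol for the gap by which the 4-pyridyl member would lie below the other, both barriers taken in electronic energy above the separated molecules at ωB97M-V/def2-TZVP//B3LYP-D3(BJ)/def2-SVP in the gas phase, came out 4.8 kcal/mol too large. Member against member, the barrier in electronic energy above the separated molecules at ωB97M-V/def2-TZVP//B3LYP-D3(BJ)/def2-SVP in the gas phase of the 4-pyridyl member lies 2.8 kcal/mol above that of the difluoromethyl member.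

I turn to the transition states. Before I read a bond, I fix one convention: by bond order is meant the Wiberg bond order in the IAO basis, at B3LYP-D3(BJ)/def2-SVP. The transition state is early in both members. The change stands on C1. The bond to ask about is N2-C1, then N9-C6. The two members are about the same in the mean share of their change in bond order that the two forming bonds have made, the share of its change in bond order that N2-C1 has made and the share of its change in bond order that N9-C6 has made, all at the transition state. N9-C6 and N2-C1 are about equally far along at the transition state of the difluoromethyl member. How evenly do the two forming bonds change? The synchronicity at the transition state of the 4-pyridyl member, 0.80, is smaller than that at the transition state of the difluoromethyl member, 0.94. Where does the step end? The reaction energy in electronic energy between the separate, relaxed molecules of the two sides at ωB97M-V/def2-TZVP//B3LYP-D3(BJ)/def2-SVP in the gas phase for the difluoromethyl member, -67.4 kcal/mol, is lower than that for the 4-pyridyl member, -63.2 kcal/mol. One look back at the barriers remains. The barrier in electronic energy above the separated molecules at B3LYP-D3(BJ)/def2-SVP in the gas phase for the difluoromethyl member, 9.6 kcal/mol, is lower than that for the 4-pyridyl member, 12.7 kcal/mol.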